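`C/[N+:8]([O-:6])=[CH:9]/C1CC1.CC[C:7]#[C:1]C`

Each reaction brings together two molecules. One of them, `C/[N+:8]([O-:6])=[CH:9]/C1CC1`, is common to both members: N8 carries a methyl group and O6, and C9, joined to N8 by a double bond, carries a cyclopropyl group. The other is an alkyne with a triple bond between C1 and C7 and a methyl group on C1. On C7 it carries an ethyl group in `CC[C:7]#[C:1]C` and a methylthio group in `CS[C:7]#[C:1]C`.

The ethyl member runs as `C/[N+:8]([O-:6])=[CH:9]/C1CC1.CC[C:7]#[C:1]C>>CC[C:7]1=[C:1](C)[C@@H:9](C2CC2)[N:8](C)[O:6]1`, and the methylthio member differs from it in that one group. The new bonds C9-C1 and O6-C7 close a ring of five atoms, with N8 between O6 and C9. The group that varies sits directly on C7, an atom that gains a bond to O6. The methyl group on C1 stands in both members, at the other end of the triple bond, and C1 gains the bond to C9.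

Two things are open. What does changing the group on C7 do to the barrier? And what differs at the transition state: at C7 itself, at C1, and in the way the two new bonds are made?

Energies come in here, and one convention covers them: unless the sentence names something else, read every energy as electronic energy at ωB97M-V/def2-TZVP on geometries from B3LYP-D3(BJ)/def2-SVP in the gas phase and every barrier as measured from the separated molecules. In the calculation, from the ethyl member to the methylthio member the barrier in electronic energy above the separated molecules at ωB97M-V/def2-TZVP//B3LYP-D3(BJ)/def2-SVP in the gas phase goes down by 1.1 kcal/mol, from 16.0 kcal/mol to 14.9 kcal/mol.

What do the two transition states look like? Charges and bond changes need a convention of their own: the bond orders are of Wiberg's kind, in the IAO basis and the charges are IAO charges, at B3LYP-D3(BJ)/def2-SVP. As for the place of the saddle point on the path, the transition state is early in both members.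

The group stands on C7. What charge does that atom bear at the transition state? The charge on C7 at the transition state of the ethyl member, 0.00 e, is more positive than that at the transition state of the methylthio member, -0.21 e.

And at the other end of the triple bond, on C1, the carbon that meets C9? The charge on C1 at the transition state of the methylthio member, -0.09 e, is more positive than that at the transition state of the ethyl member, -0.12 e.

How evenly do the two new bonds, C9-C1 and O6-C7, change? The synchronicity at the transition state of the ethyl member, 0.94, is larger than that at the transition state of the methylthio member, 0.80.

What of the progress of these two bonds, and of C9 and O6, the atoms that do not carry the group? The two members are about the same in the mean share of their change in bond order that the two forming bonds have made, the charge on C9 and the charge on O6, all at the transition state.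

Where does the step end, once the ring is closed? The reaction energy in electronic energy between the separate, relaxed molecules of the two sides at ωB97M-V/def2-TZVP//B3LYP-D3(BJ)/def2-SVP in the gas phase for the ethyl member, -49.2 kcal/mol, and that for the methylthio member, -49.3 kcal/mol, are about the same.

A second comparison of the two barriers stands beside the first: the barrier in electronic energy above the separated molecules at B3LYP-D3(BJ)/def2-SVP in the gas phase for the ethyl member, 11.4 kcal/mol, is higher than that for the methylthio member, 8.8 kcal/mol.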